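The forecaster looked at one drawing and thought first of the charges in it. The drawing is `C1(c2ccccc2)=NN(C(/C1=C\N[C@H]([C@](OCC(F)(F)F)([NH+:3]1CCCC1)[O-:4])CO)=O)c1ccccc1.c1[c:8](=[O:1])[nH:2]ccc1>>c1ccc(cc1)N1N=C(c2ccccc2)/C(=C/N[C@@H](CO)[C@]([OH:4])(OCC(F)(F)F)[N:3]2CCCC2)C1=O.[OH:1][c:8]1[n:2]cccc1`. In kind, the step is a proton relay via 2-pyridone which converts a zwitterionic tetrahedral adduct into the neutral one.

In the substrate one carbon bears O4, with a negative charge, and N3, with a positive charge and H3. The same carbon also carries the trifluoroethoxy group, and N3 belongs to a five-membered ring. The ring with its two phenyl groups and the side chain with its hydroxymethyl group carry none of the changing bonds. In the pyridone, N2 carries H2 and C8 carries O1. O4-H2 and H3-O1 form; N3-H3 and N2-H2 break.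

The forecaster reasoned that opposite charges on atoms bound to the same carbon would make the substrate a high-energy species. It thought the trifluoroethoxy group should soften the charge on O4 somewhat. Neutralising the charges should release a lot of energy, even after paying for the less favourable tautomer of the pyridone. The forecaster assumed both hydrogens would be tightly held between their partners in the reactants, so that little movement of heavy atoms should be needed. The forecaster expected a low barrier for those reasons.

The forecaster argued that O4 would be the strongest base present. It expected H2 to sit near O4 in the transition structure, short of full attachment. The forecaster reasoned that O1 should become strongly basic only once N2 had lost its proton. It expected N3-H3 to be only moderately stretched for that reason.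

The neural network potential OrbMol v2 yielded both energies and geometries. On the energies, the scale is gas-phase free energy (1 atm, 298 K, low modes treated after Grimme), from the reactant-side minimum, unless said otherwise; at the start of the path the molecules lie together as one complex.

How high is the step? For the two sides, the calculation yields a reaction energy of -1.5 kcal/mol from start to end of the path, the products lying together as one complex. At this level, and from complex to complex, the step releases less energy than the forecaster expected. The step itself carries a barrier that comes to 1.2 kcal/mol. The blind forecast of 3.0 kcal/mol for the barrier was 1.8 kcal/mol too high. The barrier comes from one starting conformer.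

Where does H2 sit? In the reactants, N2 holds it, with N2-H2 at 1.05 Å at the reactant end of the path. In the products it sits on O4, with O4-H2 at 0.99 Å at the path's product end. The computed saddle point shows N2-H2 measuring 1.34 Å at the saddle point and an O4-H2 distance of 1.15 Å at the saddle. The forecast of 1.25 Å for O4-H2 proved 0.10 Å too long.

Bond orders describe the same structure, and the bond orders are Wiberg's, by GFN2-xTB. For H2 the transition state shows an N2-H2 bond order of 0.37 at the saddle point and an O4-H2 bond order of 0.49. In the pyridone it has an O1-C8 bond order of 1.36.

And what of H3? In the reactants it sits on N3, with N3-H3 measuring 1.05 Å at the start of the path. In the products it sits on O1, with an H3-O1 distance of 1.00 Å at the product end of the path. For this hydrogen the transition state shows an H3-O1 bond order of 0.21 at the saddle and an N3-H3 bond order of 0.68. The computed structure places it with H3-O1 of length 1.46 Å in the transition structure and an N3-H3 distance of 1.11 Å in the transition state. The forecast of 1.15 Å for N3-H3 turned out 0.04 Å too long. The potential was trained to match ωB97M-V with def2-TZVPD. A shift fitted to DFT on related steps lowered the energy of the saddle point by three tenths of a kcal/mol.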